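Given `O=[C:1]1[CH2:8][C@@:6](c2ccccc2)(c2ccc(Br)cc2)[O:2]1>>O=[C:1]=[O:2].Brc1ccc([C:6](c2ccccc2)=[CH2:8])cc1`, how high is the barrier, and what does the transition state look like?

The forecaster thought at once of C6 and its two aryl rings. Let us read the drawing the same way, with nothing but the structures in hand. As drawn, from left to right, this step is a loss of carbon dioxide from a beta-lactone ([2+2] cycloreversion to an alkene). The reactant is drawn with a four-membered ring. Going round it, we meet C1, C8, C6 and O2. C1 carries a carbonyl oxygen outside the ring and is bonded to both O2 and C8. C8 is a methylene group. C6 carries a phenyl group and a para-bromophenyl group. On the right of the arrow stand carbon dioxide and an alkene, and C6 keeps both aryl rings in that alkene. Two bonds of the ring must break, C8-C1 and C6-O2. C8-C6 rises to a double bond, and O2-C1 rises to a double bond.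

Now follow the forecaster's reasoning from that drawing. The forecaster reasoned that positive charge would build up at C6 with the lengthening of C6-O2. It reasoned that the two aryl rings should stabilise that charge strongly. The forecaster expected C6-O2 to be well past a normal single bond at the transition state. It expected C8-C1 to be stretched considerably less, since cleavage of that bond should lag. Then there is the energy. The forecaster thought the two aryl rings would pull the barrier down. It reasoned that cleaving two single bonds in one event through a formally forbidden geometry should still need energy. Last came the look of the transition state. The forecaster judged that the stretched C6-O2 would offset the milder stretch of C8-C1, and that the transition state would be central.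

Now let us go through what the calculation gives, one item at a time, and start with the climb. Barriers are counted from the reactant at its lowest located minimum; unless something else is named they are given in electronic energy, in the gas phase, at ωB97M-V/def2-TZVP//B3LYP-D3(BJ)/def2-SVP. The calculation gives a barrier in electronic energy above the reactant at its lowest located minimum at ωB97M-V/def2-TZVP//B3LYP-D3(BJ)/def2-SVP in the gas phase that comes to 34.8 kcal/mol. The blind forecast of 33.0 kcal/mol for the barrier in electronic energy above the reactant at its lowest located minimum at ωB97M-V/def2-TZVP//B3LYP-D3(BJ)/def2-SVP in the gas phase lies 1.8 kcal/mol under the calculated value and counts as a hit. Over the whole step it has a -10.7 kcal/mol reaction energy in electronic energy between the separate, relaxed molecules of the two sides at ωB97M-V/def2-TZVP//B3LYP-D3(BJ)/def2-SVP in the gas phase.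

Next, picture the two ring bonds that break, one at a time. For C8-C1, the path runs from a C8-C1 distance of 1.52 Å at the reactant end of the path to a C8-C1 distance of 1.67 Å at the transition state. The forecast of 1.90 Å for C8-C1 is 0.23 Å longer than the calculated value. The carbon-oxygen bond has a C6-O2 distance of 1.48 Å at the reactant end of the path and a C6-O2 distance of 2.30 Å at the transition state. The forecast of 2.20 Å for C6-O2 is 0.10 Å shorter than the calculated value and counts as a hit.

Lengths are one view of a saddle point, and the electrons are another. Charges are IAO charges and bond orders are Wiberg bond orders in the IAO basis, at B3LYP-D3(BJ)/def2-SVP. The two ring bonds that break carry a C8-C1 bond order of 0.71 at the transition state and a C6-O2 bond order of 0.13. The two bonds that end up double carry a C8-C6 bond order of 1.14 and an O2-C1 bond order of 1.47. Now look at the oxygen of the ring, which runs from -0.37 e on O2 at the reactant end of the path to -0.56 e on O2 at the transition state. The methylene carbon runs from -0.33 e on C8 at the reactant end of the path to -0.36 e on C8 at the transition state.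

What about the motion across the top? The optimised saddle point has a single imaginary frequency of 598i cm-1. Of the stretching of the two breaking bonds in the imaginary mode, C8-C1 makes up 60%. Seen along the whole route, the path has a single stage. As for the sequence, along the path C8-C1 lags behind C6-O2. In numbers, C8-C1 has covered 26% of the way to its product bond order at the transition state, and C6-O2 has covered 85% of the way to its product bond order. The two breaking bonds have made 55% of their change in bond order on average, and the same structure has a synchronicity of 0.46 at the transition state.

So where on the route does the saddle point stand? The blind forecast that the transition state would be central holds: the saddle point is central.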